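`CC/[CH:2]=[N+:5](/C)[O-:1].C[C:3]#[C:7]CO>>CC[C@H:2]1[N:5](C)[O:1][C:3](C)=[C:7]1CO`

`CC/[CH:2]=[N+:5](/C)[O-:1].C[C:3]#[C:7]C(F)(F)F>>CC[C@@H:2]1[N:5](C)[O:1][C:3](C)=[C:7]1C(F)(F)F`

The two reactions shown share their class: either one, taken from left to right as drawn, is a 1,3-dipolar cycloaddition of a nitrone to an alkyne.

The hydroxymethyl member and the trifluoromethyl member have the same nitrone on the left-hand side, in which C2 is double-bonded to N5, N5 carries a formal positive charge and O1 a formal negative charge. Beside it stands an alkyne with a triple bond between C3 and C7, a different alkyne in each member. The right-hand side of each reaction holds one molecule, with a ring of five atoms: C2, N5, O1, C3 and C7. This molecule has two bonds that the left-hand side lacks, C2-C7 and O1-C3. The double bond C2-N5 drops to a single bond, the triple bond C7-C3 drops to a double bond, and the formal charges on N5 and O1 are gone. The one group that is changed is the group on C7: hydroxymethyl in the hydroxymethyl member, trifluoromethyl in the trifluoromethyl member. On each side it sits directly on C7, an atom whose bonds change. On the left-hand side C7 is an alkyne carbon; on the right-hand side it is a ring carbon bonded to C2 and C3.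

For both members the reaction energy is taken between the separate, relaxed molecules of the two sides, right-hand side less left-hand side; a difference of 1.0 kcal/mol or less is too close to call; above that, the lower reaction energy is the more negative or less positive one; what is compared throughout is the electronic reaction energy in the gas phase; the structures of reactants and products were optimised once, at B3LYP-D3(BJ)/def2-SVP, and both levels use them.

Taken at M06-2X/def2-TZVP, the reaction energy is -48.0 kcal/mol in the hydroxymethyl member's case and -53.6 kcal/mol in the trifluoromethyl member's; the trifluoromethyl member's reaction energy is the lower of the two, by 5.6 kcal/mol.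

At ωB97M-V/def2-TZVP, -51.5 kcal/mol is computed as the reaction energy of the hydroxymethyl member, -56.9 kcal/mol as that of the trifluoromethyl member; the difference comes to 5.4 kcal/mol, and the lower value belongs to the trifluoromethyl member.

On paper, the trifluoromethyl member's reaction forwards and the hydroxymethyl member's backwards add up to an exchange, whose energy is the trifluoromethyl member's reaction energy less the hydroxymethyl member's.

The step from M06-2X/def2-TZVP to ωB97M-V/def2-TZVP changes the reaction energy of the hydroxymethyl member by -3.5 kcal/mol and that of the trifluoromethyl member by -3.3 kcal/mol: the difference goes from -5.6 kcal/mol to -5.4 kcal/mol, a change of 0.2 kcal/mol.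

For 474 counted pairs from 451 reactions of the class, one reaction energy shifts by 2.8 kcal/mol and a pair's difference by 0.3 kcal/mol (median sizes); in eight pairs out of ten the difference changes by 0.6 kcal/mol at most; 319 pairs can be ranked at M06-2X/def2-TZVP, and at ωB97M-V/def2-TZVP the ranking is unchanged in 298, reversed in none and lost, as too close, in 21; this pair was itself counted for the class.

In the case of one more pair from this class, the difference at ωB97M-V/def2-TZVP can be put equal to the one at M06-2X/def2-TZVP, a rule that is off by 0.6 kcal/mol or less eight times out of ten; the lower member stays the lower in 298 of 319 pairs that can be ranked; one reaction energy alone shifts by 2.8 kcal/mol in the median, at least double the 0.3 kcal/mol of a difference; whether either level is right in itself, these counts do not say.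

Carried over unchanged, this pair's difference would be off by 0.2 kcal/mol, within the 0.6 kcal/mol allowed; the trifluoromethyl member stays the lower member, at M06-2X/def2-TZVP and at ωB97M-V/def2-TZVP.

How often such an estimate holds was counted on some computed cases of the class; for further cases it may hold less often.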